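Take `[CH3:6][OH:9].CC(C)(C)OC[C:1](C)=[O:8]>>[CH2:6]=[O:9].CC(C)(C)OC[C@H:1](C)[OH:8]` and name for yourself the bonds that have to be made and broken: H6-C1 and H9-O8 form, H6-C6 and O9-H9 break. As drawn, from left to right, this step is an uncatalysed transfer of two hydrogens from an alcohol to a carbonyl group. What is the alcohol here? It is `[CH3:6][OH:9]`, methanol: C6 carries three hydrogens, one of them named H6, and is bonded to O9, and O9 carries H9. And where is the carbonyl group? You find it in `CC(C)(C)OC[C:1](C)=[O:8]`, a ketone, with C1 as the carbonyl carbon and O8 as its oxygen. What else does C1 carry? It has two carbon neighbours: a methyl group and a methylene group. That methylene group is bonded to an ether oxygen, which in turn carries a tert-butyl group. No bond of that ether chain stands among the bonds that change. Now follow the two hydrogens. Each one passes between two atoms of the same element: H6 from carbon C6 to carbon C1, H9 from oxygen O9 to oxygen O8. What happens to the two carbon-oxygen bonds? C6-O9 rises to a double bond, and C1-O8 drops to a single bond. What do you have on the right? Methanol has become `[CH2:6]=[O:9]`, formaldehyde, with two hydrogens left on C6. The ketone has become `C[C@H:1]([OH:8])COC(C)(C)C`, a secondary alcohol: C1 now bears the former H6 and a hydroxyl group made of O8 and the former H9, and the drawing gives C1 one defined configuration. Geometries from B3LYP-D3(BJ)/def2-SVP; on them electronic energies in the gas phase, barriers from the separated molecules. This step's barrier reads 21.8 kcal/mol at B3LYP-D3(BJ)/def2-SVP and 31.0 kcal/mol at ωB97M-V/def2-TZVP, a move by +9.2 kcal/mol. Of its class 75 steps are computed alike: for them that move has a median of +9.1 kcal/mol, and eight of ten lie between +8.6 kcal/mol and +9.8 kcal/mol: this step lies inside that span. For a next step of this class computed alike: add the class's median to the barrier at B3LYP-D3(BJ)/def2-SVP and allow for 0.7 kcal/mol: in eight of ten or more of these steps the sum lay that near the barrier at ωB97M-V/def2-TZVP. For this step the sum is 30.9 kcal/mol and the barrier at ωB97M-V/def2-TZVP 31.0 kcal/mol: 0.1 kcal/mol apart, within the allowance; taken as it is, the barrier at B3LYP-D3(BJ)/def2-SVP misses that at ωB97M-V/def2-TZVP by 9.2 kcal/mol; this step is one of the 75 steps counted.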